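`C[N:8]1C[CH:4]([C:6]#N)[NH:5][CH:7]1C`

Five atoms make up the ring in which the bonds change: N8, C7, N5, C4 and the cyano carbon C6. Four of them already belong to the five-membered ring drawn in `C[N:8]1C[CH:4]([C:6]#N)[NH:5][CH:7]1C`, where N8 carries a methyl group, C7 sits between the two nitrogens and carries another methyl group, and C4 holds the cyano group. C6 hangs outside that drawn ring, attached to C4 alone.

The product is `C[N:8](C/[CH:4]=[NH+:5]\[CH-:7]C)[C:6]#N`. Reading one structure against the other gives the list of events. C7-N8 breaks, which opens the drawn ring. C4-C6 breaks, which frees the cyano group from carbon. N8-C6 forms, which puts the cyano group on nitrogen. What remains of the ring is a chain C4, N5, C7 drawn with a positive charge on N5 and a negative charge on C7.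

Three things are open. Does the cyano carbon let go of C4 while it takes hold of N8, or is one of these events delayed? Where on the path does the energy peak? And how high is that peak?

To speak of how far a bond has come, a measure is needed: the bond orders are of Wiberg's kind, in the IAO basis. For the energies, the level is B3LYP-D3(BJ)/def2-SVP in the gas phase and the energies are given in electronic energy, unless something else is named; a barrier is counted from the minimum at the reactant end of the path.

The place to look at is the cyano carbon, which for a time must be held from two sides, and the ring bond at N8 beside it. 50% into the stretch of the path in which the bonds change, the electronic energy at B3LYP-D3(BJ)/def2-SVP in the gas phase stands at 90.7 kcal/mol above the minimum at the reactant end of the path; N8-C6 is 1.57 Å long (bond order 0.74), C7-N8 is 2.23 Å long (0.37), C4-C6 is 1.61 Å long (0.81).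

Where is the top of the path relative to this point? In the calculation, the transition state lies at 53% of the stretch of the path in which the bonds change.

The next thing to watch is the old bond of the cyano carbon to C4, and what is still present between C7 and N8. 74% into the stretch of the path in which the bonds change, the electronic energy at B3LYP-D3(BJ)/def2-SVP in the gas phase stands at 83.1 kcal/mol above the minimum at the reactant end of the path; N8-C6 is 1.42 Å long (bond order 0.99), C7-N8 is 2.55 Å long (0.08), C4-C6 is 1.80 Å long (0.50).

That leaves the question of sequence for the migrating group. On the two bonds at C6, the computed path is clear: along the path C4-C6 lags behind N8-C6. For the ring opening set against the loss of the cyano group from carbon, along the path C7-N8 changes before C4-C6.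

How high, then, is the peak? The path itself has a barrier in electronic energy above the minimum at the reactant end of the path at B3LYP-D3(BJ)/def2-SVP in the gas phase that comes to 91.0 kcal/mol. A single-point energy on the same geometries yields a barrier in electronic energy above the minimum at the reactant end of the path at ωB97M-V/def2-TZVP//B3LYP-D3(BJ)/def2-SVP in the gas phase that comes to 97.3 kcal/mol.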